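The bonds to be made in `CC(=O)[C:6]#[N+:8][O-:4].CO/[CH:2]=[CH:5]/C=O>>CO[C@H:2]1[C:6](C(C)=O)=[N:8][O:4][C@@H:5]1C=O` are C6-C2 and O4-C5, and no bond has to be broken outright. As drawn, from left to right, this step is a 1,3-dipolar cycloaddition of a nitrile oxide to an alkene.

On the left stands the nitrile oxide `CC(=O)[C:6]#[N+:8][O-:4]`. In it C6 is triply bonded to N8, which carries a formal positive charge and is bonded to O4, which carries a formal negative charge; C6 also bears an acetyl group. Its partner is the alkene `CO/[CH:2]=[CH:5]/C=O`, with a double bond between C2 and C5. C2 bears a methoxy group and one hydrogen, C5 bears a formyl group and one hydrogen, and the methoxy and formyl groups are drawn trans across that double bond. On the right stands one neutral molecule, `CO[C@H:2]1[C:6](C(C)=O)=[N:8][O:4][C@@H:5]1C=O`, whose ring of five atoms runs through C2, C6, N8, O4 and C5. On the way to it, C2-C5 drops to a single bond and C6-N8 drops to a double bond. The formal charges on N8 and O4 are gone from the drawing. The acetyl group stands on the ring at C6, the methoxy group at C2 and the formyl group at C5. C2 and C5 are stereocentres, each drawn with a defined configuration.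

The energies are electronic, in the gas phase; a reaction energy is the difference between the separate, relaxed molecules of the two sides; only the level of the energy changes: the geometries are those of B3LYP-D3(BJ)/def2-SVP. For this step the calculation gives a reaction energy of -37.0 kcal/mol at M06-2X/def2-TZVP and of -41.3 kcal/mol at ωB97M-V/def2-TZVP: the reaction energy shifts by -4.3 kcal/mol. Among the 1,539 steps counted for this class, the shift has a median of -4.3 kcal/mol, eight of ten from -5.1 kcal/mol to -3.3 kcal/mol; this step, one of those counted, lies inside that span. Given a further step of the class, take 4.3 kcal/mol off its reaction energy at M06-2X/def2-TZVP to estimate the one at ωB97M-V/def2-TZVP; the margin is 1.0 kcal/mol (how far the span above reaches from its median); what the margin covers is the shift's spread among the counted steps, not the error of either level. On this step -37.0 kcal/mol less 4.3 kcal/mol gives -41.3 kcal/mol, which is the value computed at ωB97M-V/def2-TZVP to the tenth.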